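Student: What exactly is "the barrier" of this step, when several different numbers can be quoted for it?

Tutor: Let us start with the drawing, `Br[c:9]1o[cH:8][cH:2][cH:3]1.C[C:5](C(=O)C(F)(F)F)=[CH2:7]>>C[C@@:5]1(C(=O)C(F)(F)F)[C@@H:8]2O[C@@:9](Br)([CH:3]=[CH:2]2)[CH2:7]1`. In the five-membered ring of the first molecule, C9 carries the bromine and sits next to the ring oxygen. C8 stands on the other side of that oxygen and carries a hydrogen. In the second molecule, C5 bears a methyl group and the trifluoroacetyl group, and C7 is the methylene end of the double bond. C9-C7 forms, and C8-C5 forms in the same step. C7-C5 drops to a single bond, C9-C3 and C2-C8 each drop to a single bond, and C3-C2 rises to a double bond. The product has a six-membered carbon ring with the oxygen bridging C8 and C9, and the bromine stays on C9.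

As drawn, from left to right, this step is a Diels-Alder reaction.

The transition state is exo, and its reacting atoms form a ring of six atoms. How high does that saddle point stand? And what becomes of its height when we change the kind of energy, the level or the medium? Several numbers can be quoted for one saddle point, each correct for what it counts.

To put a number on it, we need a convention: here the level is ωB97M-V/def2-TZVP//B3LYP-D3(BJ)/def2-SVP in the gas phase, energies are told in electronic energy and a barrier is measured from the separated molecules, save where something else is named. The step then has a barrier that comes to 18.0 kcal/mol above the separated molecules, in electronic energy at ωB97M-V/def2-TZVP//B3LYP-D3(BJ)/def2-SVP in the gas phase.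

Now we walk through the kinds of energy, starting from that bare value. Next comes a barrier that comes to 19.2 kcal/mol above the separated molecules, in electronic energy with zero-point energy at ωB97M-V/def2-TZVP//B3LYP-D3(BJ)/def2-SVP in the gas phase. Behind it stands a barrier that comes to 18.6 kcal/mol above the separated molecules, in enthalpy at ωB97M-V/def2-TZVP//B3LYP-D3(BJ)/def2-SVP in the gas phase.

The quantity that enters a rate through transition state theory is the difference between the transition state and the starting molecules. Here the step has a barrier that comes to 33.4 kcal/mol above the separated molecules, in free energy (harmonic, 1 atm) at ωB97M-V/def2-TZVP//B3LYP-D3(BJ)/def2-SVP in the gas phase. The treatment of the low modes is the next choice, and it brings a barrier that comes to 33.8 kcal/mol above the separated molecules, in free energy (low modes after Grimme, 1 atm) at ωB97M-V/def2-TZVP//B3LYP-D3(BJ)/def2-SVP in the gas phase. The standard state is the last choice, and it brings a barrier that comes to 31.5 kcal/mol above the separated molecules, in free energy (harmonic, 1 M) at ωB97M-V/def2-TZVP//B3LYP-D3(BJ)/def2-SVP in the gas phase. With both choices made, the step has a barrier that comes to 31.9 kcal/mol above the separated molecules, in free energy (low modes after Grimme, 1 M) at ωB97M-V/def2-TZVP//B3LYP-D3(BJ)/def2-SVP in the gas phase.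

What about the method itself? Keeping the structures of the saddle point and of the minima on both sides as B3LYP-D3(BJ)/def2-SVP gave them, the barrier in electronic energy above the separated molecules in the gas phase is 12.6 kcal/mol at B3LYP-D3(BJ)/def2-SVP, 18.6 kcal/mol at M06-2X/def2-TZVP, 9.8 kcal/mol at PBE0-D3(BJ)/def2-SVP, 15.9 kcal/mol at ωB97X-D/def2-SVP and 18.0 kcal/mol at ωB97M-V/def2-TZVP. Taken one at a time against the geometry's own level, the first comparison is this: from B3LYP-D3(BJ)/def2-SVP to M06-2X/def2-TZVP//B3LYP-D3(BJ)/def2-SVP the barrier, counted from the separated molecules, rises by 6.0 kcal/mol; both barriers are in electronic energy in the gas phase. In the second, from B3LYP-D3(BJ)/def2-SVP to PBE0-D3(BJ)/def2-SVP//B3LYP-D3(BJ)/def2-SVP the barrier, counted from the separated molecules, falls by 2.8 kcal/mol; both barriers are in electronic energy in the gas phase. In the third, from B3LYP-D3(BJ)/def2-SVP to ωB97X-D/def2-SVP//B3LYP-D3(BJ)/def2-SVP the barrier, counted from the separated molecules, rises by 3.3 kcal/mol; both barriers are in electronic energy in the gas phase.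

Solvent comes last. With the first model, the barrier, counted from the separated molecules, falls by 1.8 kcal/mol on the way from the gas phase into a conductor-like polarizable continuum model of acetonitrile, at B3LYP-D3(BJ)/def2-SVP, in electronic energy. With the second, the barrier, counted from the separated molecules, falls by 2.2 kcal/mol on the way from the gas phase into the SMD (solvation model based on density) continuum model of acetonitrile, at B3LYP-D3(BJ)/def2-SVP, in electronic energy. The other solvent gets the same two treatments. In the first, the barrier, counted from the separated molecules, moves by 0.9 kcal/mol on the way from the gas phase into a conductor-like polarizable continuum model of toluene, at B3LYP-D3(BJ)/def2-SVP, in electronic energy: the two values count as about the same. In the second, the barrier, counted from the separated molecules, moves by 0.6 kcal/mol on the way from the gas phase into the SMD (solvation model based on density) continuum model of toluene, at B3LYP-D3(BJ)/def2-SVP, in electronic energy: the two values count as about the same.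

And where does the step lead? The step has a -2.1 kcal/mol reaction energy between the minima at the two ends of the path, in electronic energy at B3LYP-D3(BJ)/def2-SVP in the gas phase. The path shows a -9.1 kcal/mol reaction energy between the minima at the two ends of the path, in electronic energy at ωB97M-V/def2-TZVP//B3LYP-D3(BJ)/def2-SVP in the gas phase.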